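`CC(C)[CH:8](N)[C:1](N)=O.[OH2:5]`

The ring in which the bonds change has four reacting atoms at the saddle point, C8, C1, O5 and H5, in this step as drawn: `CC(C)[CH:8](N)[C:1](N)=O.[OH2:5]>>N[C:1](=O)[OH:5].CC(C)[CH2:8]N`.

This step is classed by the bonds that change in it: a carbon-hydrogen bond forms, a carbon-oxygen bond forms, a carbon-carbon bond breaks and a hydrogen-oxygen bond breaks; the other members are steps that start from two molecules, taken from a public data set and computed anew, that share this pattern. Membership goes by the changing bonds and by which of them share an atom, not by what else the molecules bear; the largest member has 10 non-hydrogen atoms.

One partner, `CC(C)[CH:8](N)[C:1](N)=O`, is valinamide, the primary amide of the amino acid valine. Its C1 is the carbonyl carbon, carrying a doubly bonded oxygen and an amino group, and a single bond joins it to C8. C8 is a saturated carbon bearing one hydrogen, a free amino group and an isopropyl group. The other partner, `[OH2:5]`, is water, whose O5 carries H5 and a second hydrogen. C8-C1 breaks, which parts the carbon skeleton between the carbonyl carbon and its neighbour. H5-O5 breaks in the same step, and H5 passes to C8, where the C8-H5 bond forms. O5 attaches to the carbonyl carbon as C1-O5 forms. In `N[C:1](=O)[OH:5]`, carbamic acid, C1 now bears a hydroxyl group built on O5 in place of C8. In `CC(C)[CH2:8]N`, isobutylamine, C8 now bears two hydrogens, of which H5 is the new one.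

B3LYP-D3(BJ)/def2-SVP, gas phase, for energies, geometries and harmonic frequencies alike; in this class two molecules meet at the saddle point, and both barriers count from the separated molecules. The zero-point energy is the vibrational energy left at absolute zero; the saddle point's share less the starting point's is added to the electronic barrier. The electronic barrier of this step, 70.0 kcal/mol, becomes 67.7 kcal/mol with zero-point energy: the correction amounts to -2.3 kcal/mol. Four in five of 66 counted steps of the class show a correction from -4.1 kcal/mol to -1.3 kcal/mol, median -3.2 kcal/mol; this step's correction lies inside that range. On a further step of the class take 3.2 kcal/mol off the electronic barrier and keep a margin of 1.9 kcal/mol: that held in at least four of five counted steps. On this step the rule predicts 66.8 kcal/mol, the calculation finds 67.7 kcal/mol, 0.9 kcal/mol away, inside the margin. On the same geometries the more reliable ωB97M-V/def2-TZVP gives this step an electronic barrier of 80.1 kcal/mol.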